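I begin with what the forecaster could see. It could see the structures, the bonds that change, the level and the medium. It could see no number of the calculation. So I start where it started, with the drawing: `[CH:10](=[N:4]/c1ccc(cc1)F)/c1c(Cl)[nH]c2cc(ccc12)Cl.[CH:9](=[CH:1]\[N:2]1CCC[C@H]1[C:8](=O)[OH:3])/C>>c1c2c(c(c([nH]2)Cl)[C@H:10]([NH:4]c2ccc(cc2)F)[C@H:9](C)/[CH:1]=[N+:2]2\CCC[C@H]2[C:8](=O)[O-:3])ccc1Cl`.

The drawing shows an addition of a proline enamine to an imine.

I read the labels with care. The substrate holds a double bond between N4 and C10. N4 carries the fluorophenyl ring, and C10 carries the chlorinated indole ring. The propanal proline enamine holds a double bond between C9 and C1. C1 carries N2, the ring nitrogen of the proline unit. O3 sits on C8 in the acid group, and H3 sits on O3.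

Now the other side. In the product, C10-C9 is a new bond and N4-H3 is a new bond. H3-O3 is lost. C1-C9 becomes a single bond, N2-C1 rises to a double bond, and N4-C10 becomes a single bond. The product bears a positive formal charge on N2 and a negative one on O3. That is my reading of the drawing, and I commit to it.

What would the forecaster make of this? The forecaster reasoned that C9 would attack C10 while the acid would deliver H3 to N4. It expected one cyclic organised transition state. The forecaster thought the acid should activate the imine. It expected the enamine to be a good donor. It argued that the indole ring should deactivate C10 somewhat. The forecaster reasoned that lost conjugation in both partners should cost energy. It expected charge separation to cost energy too. The forecaster concluded on one figure for the barrier.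

Then the proton. The forecaster reasoned that N4 would gain negative charge with the rehybridisation of C10. It judged N4 to be more basic than a carboxylate once carbon-carbon bonding began. It expected H3-O3 to be clearly stretched and N4-H3 to be nearly formed but long.

Now the calculation. The energies and structures were taken from OrbMol v2 (a neural network potential). The scale is gas-phase free energy (298 K and 1 atm, Grimme's treatment of low modes), from the complex of the two partners, where nothing else is named.

How high is this step? The calculation gives it a barrier that comes to 20.4 kcal/mol. The blind guess of 14.0 kcal/mol for the barrier lay 6.4 kcal/mol too low. The barrier comes from a single starting conformer.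

For the balance of the step I note a reaction energy of 1.6 kcal/mol from the first minimum to the last.

Now the geometry, and the new carbon-carbon bond. I set two pictures side by side: C10-C9 measuring 2.23 Å at the saddle point and C10-C9 measuring 1.56 Å at the product end. The Wiberg bond orders are those of GFN2-xTB. At the transition state this bond shows a bond order of 0.33 for C10-C9 at the saddle point.

C1 stands between C9 and N2, so I look at both of its bonds. The saddle point carries a bond order of 1.41 for C1-C9 and a bond order of 1.39 for N2-C1. I turn to the imine and the acid group. The same picture holds a bond order of 1.37 for N4-C10 and a bond order of 1.42 for O3-C8.

That leaves H3, and I take its two bonds one at a time. Nitrogen comes next. The product has N4-H3 of length 1.02 Å at the path's end. At the transition state I read a bond order of 0.79 for N4-H3 in the transition structure and N4-H3 measuring 1.06 Å at the transition state. The guess of 1.20 Å for N4-H3 was 0.14 Å too long.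

Oxygen is what remains. The reactant has H3-O3 at 0.99 Å at the reactant end of the path. The saddle point has a bond order of 0.10 for H3-O3 in the transition structure and H3-O3 measuring 1.61 Å at the saddle. The guess of 1.30 Å for H3-O3 proved 0.31 Å too short. The potential was trained to match ωB97M-V in def2-TZVPD. A shift fitted to DFT on related steps lowered the energy of the saddle point by three tenths of a kcal/mol.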